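`COc1ccccc1[C:3]1=[CH:7][CH2:9][O:6][S@@:8](=O)[CH2:5]1`

Which bonds have to be made and broken between C5, S8, C9 and O6? Read them off the drawn reaction, label by label: `COc1ccccc1[C:3]1=[CH:7][CH2:9][O:6][S@@:8](=O)[CH2:5]1>>COc1ccccc1[C:3]([CH:7]=[CH2:9])=[CH2:5].O=[S:8]=[O:6]`. As drawn, from left to right, this step is a retro-hetero-Diels-Alder loss of sulfur dioxide from a sultine to a diene.

What do you start from? A single molecule, `COc1ccccc1[C:3]1=[CH:7][CH2:9][O:6][S@@:8](=O)[CH2:5]1`, built on a six-membered ring of four carbons, one oxygen and one sulfur. Go round it once from C3: a double bond leads to C7, C7 is bonded to the methylene carbon C9, C9 to O6, O6 to S8, S8 to the methylene carbon C5, and C5 back to C3.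

What sits at the reacting atoms? S8 bears a second oxygen, outside the ring and double-bonded, and S8 is a stereocentre as drawn. C3 carries the aryl group, a benzene ring with a methoxy group on the carbon next to the point of attachment. C7 bears one hydrogen, and C5 and C9 bear two each.

Which bonds go? Two bonds break, C5-S8 and C9-O6, and the ring is cut in two places. Does any bond form between atoms that were apart? None does: every other change is one of order between atoms already bonded. Two molecules come out. In the diene `[CH2:9]=[CH:7][C:3](=[CH2:5])c1ccccc1OC`, C5-C3 rises to a double bond, C7-C9 rises to a double bond and C3-C7 drops to a single bond, which leaves C5 and C9 as methylene ends. In `O=[S:8]=[O:6]`, O6-S8 rises to a double bond, and S8 now bears two oxygens and no carbon.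

In this class one molecule passes through the saddle point; its barriers here are measured from the reactant at its lowest located minimum, at B3LYP-D3(BJ)/def2-SVP, on that level's own geometries and harmonic frequencies, the gas ideal at 1 atm, 298.15 K. To reach a free energy of activation the electronic barrier is corrected for zero-point energy, for thermal enthalpy and, through minus the temperature times its change, for entropy. In electronic energy the barrier is 19.6 kcal/mol, in free energy 18.2 kcal/mol: this step's correction comes to -1.4 kcal/mol. 324 steps counted for the class: a median correction of -1.9 kcal/mol, four in five between -2.3 kcal/mol and -1.2 kcal/mol; this step's correction lies inside that range. The rule to carry over: electronic barrier less 1.9 kcal/mol gives the barrier in free energy, within 0.7 kcal/mol for at least four in five counted steps. Here: 19.6 kcal/mol less 1.9 kcal/mol leaves 17.7 kcal/mol, against 18.2 kcal/mol computed: 0.5 kcal/mol apart, inside the margin.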